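I look at the drawing: `C/[N:3]=[N+:1](\C)[N-:7]c1ccccc1.Br[C:5]#[CH:8]>>C[N:3]1[N:1](C)[N:7](c2ccccc2)[C:5](Br)=[CH:8]1`. N7 carries the phenyl group. N3 and N1 each carry a methyl group. C5 carries the bromine, and C8 carries a hydrogen. Two bonds must form: N3-C8 and N7-C5. The ring that closes has five atoms: N3, N1, N7, C5 and C8. N3-N1 drops to a single bond. C8-C5 drops to a double bond.

The step drawn here, read from left to right, is a 1,3-dipolar cycloaddition of an azimine to an alkyne.

How high should the climb be? The forecaster reasoned that the azimine must bend out of its delocalized geometry to reach the transition state. The forecaster judged the alkyne only moderately activated. How far down should the step go? The forecaster reasoned that two strong nitrogen-carbon bonds replace one alkyne pi bond and one nitrogen-nitrogen pi bond. The forecaster thought that alkynes give more exothermic cycloadditions than alkenes. The forecaster argued that the three adjacent nitrogen lone pairs would repel one another. The forecaster reasoned that the phenyl conjugation of the dipole would be lost on ring formation. The forecaster concluded that the step would be strongly but not extremely downhill.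

Now I need an energy. Barriers are counted from the separated molecules; unless something else is named they are given in electronic energy, in the gas phase, at ωB97M-V/def2-TZVP//B3LYP-D3(BJ)/def2-SVP. For this step the calculation gives a 15.1 kcal/mol barrier in electronic energy above the separated molecules at ωB97M-V/def2-TZVP//B3LYP-D3(BJ)/def2-SVP in the gas phase. The blind forecast of 17.0 kcal/mol for the barrier in electronic energy above the separated molecules at ωB97M-V/def2-TZVP//B3LYP-D3(BJ)/def2-SVP in the gas phase came out 1.9 kcal/mol too high, which counts as a hit.

I take the kinds of energy one at a time. With zero-point energy in, I write down a 15.8 kcal/mol barrier in electronic energy with zero-point energy above the separated molecules at ωB97M-V/def2-TZVP//B3LYP-D3(BJ)/def2-SVP in the gas phase. Enthalpy comes next, and I get a 15.3 kcal/mol barrier in enthalpy above the separated molecules at ωB97M-V/def2-TZVP//B3LYP-D3(BJ)/def2-SVP in the gas phase.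

The free energy of activation is the gap in free energy between the saddle point and the starting point, the quantity a rate depends on. The harmonic treatment stands at a 27.4 kcal/mol barrier in free energy (harmonic, 1 atm) above the separated molecules at ωB97M-V/def2-TZVP//B3LYP-D3(BJ)/def2-SVP in the gas phase. Low modes after Grimme give a 27.9 kcal/mol barrier in free energy (low modes after Grimme, 1 atm) above the separated molecules at ωB97M-V/def2-TZVP//B3LYP-D3(BJ)/def2-SVP in the gas phase. Moving to the molar standard state, I take a 25.5 kcal/mol barrier in free energy (harmonic, 1 M) above the separated molecules at ωB97M-V/def2-TZVP//B3LYP-D3(BJ)/def2-SVP in the gas phase. Keeping that standard state with the Grimme low modes, I reach a 26.0 kcal/mol barrier in free energy (low modes after Grimme, 1 M) above the separated molecules at ωB97M-V/def2-TZVP//B3LYP-D3(BJ)/def2-SVP in the gas phase.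

Now the zero of the count. The two partners also form a complex, a minimum at the reactant end of the path. Counted from that complex, I read a 19.8 kcal/mol barrier in electronic energy above the complex of the two partners at ωB97M-V/def2-TZVP//B3LYP-D3(BJ)/def2-SVP in the gas phase. From that complex, in molar free energy, I have a 23.0 kcal/mol barrier in free energy (harmonic, 1 M) above the complex of the two partners at ωB97M-V/def2-TZVP//B3LYP-D3(BJ)/def2-SVP in the gas phase.

Last, where the step leads. I write down a -46.8 kcal/mol reaction energy in electronic energy between the minima at the two ends of the path at B3LYP-D3(BJ)/def2-SVP in the gas phase. I also note a -49.5 kcal/mol reaction energy in electronic energy between the minima at the two ends of the path at ωB97M-V/def2-TZVP//B3LYP-D3(BJ)/def2-SVP in the gas phase. I record a -61.1 kcal/mol reaction energy in electronic energy between the separate, relaxed molecules of the two sides at ωB97M-V/def2-TZVP//B3LYP-D3(BJ)/def2-SVP in the gas phase. The blind forecast of -45.0 kcal/mol for the reaction energy in electronic energy between the separate, relaxed molecules of the two sides at ωB97M-V/def2-TZVP//B3LYP-D3(BJ)/def2-SVP in the gas phase came out 16.1 kcal/mol too high.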